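What sits on the reacting atoms? In the diene `[CH2:7]=[CH:6]/[CH:1]=[CH:5]/Cl` the chain runs C5, C1, C6, C7; C5 bears a chlorine atom and C7 is a plain methylene end. In the quinone `O=C1[CH:8]=[CH:2]C(=O)C(Cl)=C1` the reacting carbons C2 and C8 each carry one hydrogen and each stand next to a carbonyl carbon. The quinone's chlorine atom stands on the other ring double bond, which takes no part.

Which bonds must change? C7-C2 forms and C5-C8 forms, and in the product `O=C1C=C(Cl)C(=O)[C@H:2]2[CH2:7][CH:6]=[CH:1][C@H:5](Cl)[C@@H:8]12` these close a new six-membered carbon ring fused to the quinone ring. C6-C1 rises to a double bond. C7-C6 drops to a single bond, C1-C5 drops to a single bond, and C2-C8 drops to a single bond. The path followed is the exo one.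

How high would the barrier be, judged from the structures alone? The forecaster reasoned that both carbonyl groups and the distant chlorine atom pull electron density out of the reacting double bond of the quinone. It thought that the chlorine atom on C5 would act both ways on the diene. The forecaster concluded that the climb should stay moderate.

What of the reaction energy? The forecaster reasoned that two pi bonds are traded for two sigma bonds, and it expected a clear release of energy. It thought that the quinone's lost conjugation would trim this gain slightly.

For the energies a convention is needed: energies are given in electronic energy at ωB97M-V/def2-TZVP//B3LYP-D3(BJ)/def2-SVP in the gas phase, unless something else is named, and a barrier is counted from the separated molecules. For this saddle point the calculation gives a barrier of 17.2 kcal/mol in electronic energy above the separated molecules at ωB97M-V/def2-TZVP//B3LYP-D3(BJ)/def2-SVP in the gas phase. On the height of the climb, the blind forecast of 17.0 kcal/mol for the barrier in electronic energy above the separated molecules at ωB97M-V/def2-TZVP//B3LYP-D3(BJ)/def2-SVP in the gas phase lies 0.2 kcal/mol under the calculated value and counts as a hit.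

Across the step as a whole the computed result is a reaction energy in electronic energy between the separate, relaxed molecules of the two sides at ωB97M-V/def2-TZVP//B3LYP-D3(BJ)/def2-SVP in the gas phase that comes to -45.5 kcal/mol. The blind forecast of -31.0 kcal/mol for the reaction energy in electronic energy between the separate, relaxed molecules of the two sides at ωB97M-V/def2-TZVP//B3LYP-D3(BJ)/def2-SVP in the gas phase lies 14.5 kcal/mol over the calculated value.

What do other levels make of the same geometries? Set side by side, keeping the structures of the saddle point and of the minima on both sides as B3LYP-D3(BJ)/def2-SVP gave them, the barrier in electronic energy above the separated molecules in the gas phase is 10.0 kcal/mol at B3LYP-D3(BJ)/def2-SVP, 13.9 kcal/mol at B3LYP-D3(BJ)/def2-TZVP, 8.0 kcal/mol at PBE0-D3(BJ)/def2-SVP, 18.9 kcal/mol at ωB97X-D/def2-TZVP and 17.2 kcal/mol at ωB97M-V/def2-TZVP. With the basis set changed alone, going from B3LYP-D3(BJ)/def2-SVP to B3LYP-D3(BJ)/def2-TZVP//B3LYP-D3(BJ)/def2-SVP, in electronic energy in the gas phase, raises the barrier, counted from the separated molecules, by 3.9 kcal/mol. With the other functional in the small basis, going from B3LYP-D3(BJ)/def2-SVP to PBE0-D3(BJ)/def2-SVP//B3LYP-D3(BJ)/def2-SVP, in electronic energy in the gas phase, lowers the barrier, counted from the separated molecules, by 2.0 kcal/mol. For the range-separated functional, going from B3LYP-D3(BJ)/def2-SVP to ωB97X-D/def2-TZVP//B3LYP-D3(BJ)/def2-SVP, in electronic energy in the gas phase, raises the barrier, counted from the separated molecules, by 8.9 kcal/mol.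

What does a surrounding medium do? For acetonitrile, going from the gas phase to a conductor-like polarizable continuum model of acetonitrile at B3LYP-D3(BJ)/def2-SVP, in electronic energy, lowers the barrier, counted from the separated molecules, by 1.3 kcal/mol, and going from the gas phase to the SMD (solvation model based on density) continuum model of acetonitrile at B3LYP-D3(BJ)/def2-SVP, in electronic energy, lowers the barrier, counted from the separated molecules, by 1.1 kcal/mol. For toluene, going from the gas phase to a conductor-like polarizable continuum model of toluene at B3LYP-D3(BJ)/def2-SVP, in electronic energy, moves the barrier, counted from the separated molecules, by 0.6 kcal/mol, which counts as about the same, and going from the gas phase to the SMD (solvation model based on density) continuum model of toluene at B3LYP-D3(BJ)/def2-SVP, in electronic energy, moves the barrier, counted from the separated molecules, by 0.3 kcal/mol, which counts as about the same.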